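Here is the drawing, `O[CH2:2]O.[H]/[N:1]=[CH:7]/[C:9](C)=[CH2:3]>>C/[C:9]([CH2:3][CH:2](O)O)=[CH:7]/[NH2:1]`: two hydroxyl groups sit on C2, and a methyl group sits on C9, right next to C3. The bonds that change in this step: a carbon-carbon bond forms, a hydrogen-nitrogen bond forms, a carbon-hydrogen bond breaks, a carbon-carbon single bond becomes a double bond, a carbon-carbon double bond becomes a single bond and a carbon-nitrogen double bond becomes a single bond; the members of its class, steps that start from two molecules, drawn from a public data set and recomputed here, share this pattern. The sorting looks at the changing bonds and at which of them share an atom, at nothing beyond in the molecules; the members hold up to 9 non-hydrogen atoms.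

What is the first molecule? It is methanediol, whose C2 also carries two hydrogens, H2 among them. And the second? It is a chain of four heavy atoms, N1, C7, C9 and C3, in which C7-N1 and C9-C3 are double bonds and C7-C9 is a single bond. N1 and C7 bear one hydrogen each, and C3 is a methylene end. Do you see a formal charge anywhere? You see none on either molecule, and neither molecule holds a ring as drawn.

Which atoms meet? C2 meets C3 at one end of the chain, and C2-C3 forms. What becomes of H2? C2-H2 breaks, and N1-H2 forms at the other end of the chain. What happens to the bonds in between? C7-N1 drops to a single bond, C7-C9 rises to a double bond and C9-C3 drops to a single bond. At the saddle point the reacting atoms form a ring of six atoms, H2 among them. What is new in the product? C3 is now a methylene link between C9 and C2, N1 is an amino group with two hydrogens on C7, and C2 is left with one hydrogen.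

Both barriers count from the separated molecules, at B3LYP-D3(BJ)/def2-SVP, with geometries and harmonic frequencies of that level, as ideal gases at 298.15 K and 1 atm each; in this class two molecules meet at the saddle point. The Gibbs free energy of activation is the electronic barrier plus the changes in zero-point energy and thermal enthalpy, plus the entropy term, which is minus the temperature times the change in entropy. +9.6 kcal/mol: that is the correction of this step, whose barrier is 41.4 kcal/mol in electronic energy and 51.0 kcal/mol in free energy. By itself the entropy term is +12.2 kcal/mol: two molecules that moved freely are one unit at the saddle point, and that motion is now vibration. Counted over 48 of the class's steps, the correction has a median of +10.1 kcal/mol; the middle four fifths reach from +8.0 kcal/mol to +11.2 kcal/mol; the step told here lies inside that range. To estimate a further step of this class, add 10.1 kcal/mol to its electronic barrier and expect to be within 2.1 kcal/mol, as for at least four in five counted steps. Applied here the rule yields 51.5 kcal/mol, the calculation 51.0 kcal/mol; that leaves 0.5 kcal/mol, which is inside the margin. B3LYP-D3(BJ)/def2-SVP puts this step's electronic barrier too low: on the same geometries ωB97M-V/def2-TZVP gives 51.5 kcal/mol.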